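In `C[N:3]([O:9][CH:1](C)C)[C:8](=O)O>>C[N+:3]([O-:9])([C:8](=O)O)[CH:1](C)C` one bond has to be made and one has to be broken: C1-N3 forms and C1-O9 breaks. This step is classed by the bonds that change in it: a carbon-nitrogen bond forms and a carbon-oxygen bond breaks; the other members are steps that start from one molecule, taken from two public data sets and computed anew, that share this pattern. Membership goes by the changing bonds and by which of them share an atom, not by what else the molecule bears; the largest member has 10 non-hydrogen atoms.

The reactant, `C[N:3]([O:9][CH:1](C)C)[C:8](=O)O`, is a carbamic acid, drawn with no formal charges. Its nitrogen, N3, carries three substituents: a methyl group, the oxygen O9 and the carbon C8. C8 is the acid carbon, with one doubly bonded oxygen and one hydroxyl group. O9 has two neighbours, N3 and C1. C1 is the central carbon of an isopropyl group: it bears two methyl groups and one hydrogen, and its fourth bond in the reactant goes to O9. C1 is the atom shared by the two changing bonds. Its two partners in these bonds, N3 and O9, are directly bonded to each other in the drawing of the reactant.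

The product, `C[N+:3]([O-:9])([C:8](=O)O)[CH:1](C)C`, is an amine oxide. What is new in it is the C1-N3 bond. N3 now bears four substituents and a formal positive charge, O9 is a terminal oxygen with a formal negative charge, and the isopropyl carbon C1 bears nitrogen in place of oxygen.

In this class one molecule passes through the saddle point; level, geometries and harmonic frequencies: B3LYP-D3(BJ)/def2-SVP; an ideal gas, 298.15 K, 1 atm; barriers count from the minimum at the reactant end of the path. From electronic to Gibbs free energy a barrier adds three changes: zero-point energy, thermal enthalpy, and entropy times minus the temperature. This step's barrier goes from 78.3 kcal/mol in electronic energy to 76.7 kcal/mol in free energy: by -1.6 kcal/mol. 111 of this class's steps give a median correction of -1.6 kcal/mol; their middle four fifths span -2.4 kcal/mol to -0.5 kcal/mol; the step told here lies inside that range. For a further step of the class: its electronic barrier less 1.6 kcal/mol, margin 1.1 kcal/mol: enough in at least four of five counted steps. Checked on this step itself: 76.7 kcal/mol from the rule, 76.7 kcal/mol from the calculation, a distance of 0.0 kcal/mol, inside the margin.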